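Picture what the forecaster had in front of it: two drawn molecules, the bonds that change, and the question of how high the barrier is. It had no geometry and no energy. You are in the same position for the next few minutes, so look at the drawing with me: `CO/[CH:2]=[CH:1]/[CH:6]=[CH:5]/C.O=C/[CH:3]=[CH:9]/Cl>>CO[C@H:2]1[CH:1]=[CH:6][C@@H:5](C)[C@@H:3](C=O)[C@@H:9]1Cl`.

Which molecule is which? To fix the names, partner A is `C/[CH:5]=[CH:6]/[CH:1]=[CH:2]/OC`, which bears C1, C2, C5 and C6, and partner B is `O=C/[CH:3]=[CH:9]/Cl`, which bears C3 and C9. In partner A, C2 carries the methoxy group and C5 carries the methyl group. In partner B, C3 carries the aldehyde group and C9 carries the chlorine. C5-C3 forms and C2-C9 forms, and a ring of six atoms closes in the product. C6-C1 rises to a double bond in the drawing, while C1-C2, C5-C6 and C3-C9 drop to single bonds.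

How did the forecaster get from there to a barrier? The forecaster reasoned that the methoxy group would push electron density to C5. It thought that C5 should prefer C9 as its partner, yet the drawing joins C5 to C3. The forecaster judged the pairing to be mismatched, so that neither new bond would be helped by polarity. It expected a barrier above that of a well-matched pair, but it expected one below that of an unactivated pair.

And the two lengths? The forecaster argued that closing C2-C9 would leave negative character on C3 next to the aldehyde group. It thought that closing C5-C3 would leave negative character on C9 with only the chlorine to help. The forecaster concluded that C2-C9 should be the shorter of the two. As for the place of the saddle point on the path, the forecaster pictured a ring roughly midway between the two sides.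

Now to the calculation. On the course of the reaction, the path runs in one stage. The reacting atoms form a ring of six atoms at the saddle point, which is endo, with the aldehyde group s-cis to the reacting C3-C9 double bond. What does the optimised structure have for the bond at the methyl end? You find C5-C3 measuring 2.27 Å at the transition state. The forecast of 2.35 Å for C5-C3 came out 0.08 Å too long, which counts as a hit. At the methoxy end the same structure has C2-C9 measuring 2.12 Å. For this second distance, the forecast of 2.15 Å for C2-C9 came out 0.03 Å too long, which counts as a hit.

Next, the height of the barrier. A word on conventions before any energy appears: energies are given in electronic energy at ωB97M-V/def2-TZVP//B3LYP-D3(BJ)/def2-SVP in the gas phase, unless something else is named, and a barrier is counted from the separated molecules. With different functionals on one geometry you see a spread of values: the barrier in electronic energy above the separated molecules in the gas phase, always with the saddle point and the minima on both sides as optimised at B3LYP-D3(BJ)/def2-SVP, comes to 11.5 kcal/mol at B3LYP-D3(BJ)/def2-SVP, 24.5 kcal/mol at B3LYP/6-31G(d), 17.5 kcal/mol at M06-2X/def2-TZVP, 9.6 kcal/mol at PBE0-D3(BJ)/def2-SVP and 18.0 kcal/mol at ωB97M-V/def2-TZVP. On the height, then, the blind forecast of 17.0 kcal/mol for the barrier in electronic energy above the separated molecules at ωB97M-V/def2-TZVP//B3LYP-D3(BJ)/def2-SVP in the gas phase came out 1.0 kcal/mol too low, which counts as a hit.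

How is the first of these barriers built up? You can split it into parts: the 24.1 kcal/mol of electronic energy to distort partner A, the 15.4 kcal/mol of electronic energy to distort partner B and the electronic interaction energy of -28.0 kcal/mol between them add up to the barrier of 11.5 kcal/mol in electronic energy above the separated molecules at B3LYP-D3(BJ)/def2-SVP in the gas phase.

What remains is the place of the saddle point between the two sides. For that you need bond orders, and the bond orders are of Wiberg's kind, in the IAO basis and the charges are IAO charges, at B3LYP-D3(BJ)/def2-SVP. Taking the new bonds one by one, C5-C3 stands at 33% of its change in bond order at the transition state, and C2-C9 stands at 45% of its change in bond order. As a single figure for both, the two forming bonds have made 39% of their change in bond order on average. The blind forecast that the transition state would be central does not hold: the transition state is early.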